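`C[C:9]1=[C:8](c2cccnc2)[CH2:2][O:3][S@@:6](=O)[CH2:4]1`

Take the ring in which the bonds change: in the reactant as drawn, six atoms run from C9 to C8, C2, O3, S6, C4 and back to C9. Here is the step: `C[C:9]1=[C:8](c2cccnc2)[CH2:2][O:3][S@@:6](=O)[CH2:4]1>>C[C:9]([C:8](c1cccnc1)=[CH2:2])=[CH2:4].O=[S:6]=[O:3]`. What can you read off it? C9 carries a methyl group, C8 carries the pyridine ring, and S6 carries an oxygen outside the ring. Which bonds must go? C4-S6 breaks and C2-O3 breaks. And the rest of the ring? C4-C9 rises to a double bond, C8-C2 rises to a double bond, C9-C8 drops to a single bond and O3-S6 rises to a double bond. As drawn, from left to right, this step is a retro-hetero-Diels-Alder loss of sulfur dioxide from a sultine to a diene.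

Now to the energies. The saddle point and the minima on both sides were optimised at B3LYP-D3(BJ)/def2-SVP, and every other level you meet today is a single point on those geometries. At the saddle point, which is endo, the reacting atoms form a ring of six atoms. Two questions are open. How high is the barrier at each level? And how far apart do the numbers lie from level to level? The level is B3LYP-D3(BJ)/def2-SVP in the gas phase, the energies are given in electronic energy and a barrier is counted from the reactant at its lowest located minimum, unless something else is named.

Start with the level of the geometries, where the calculation finds a 17.7 kcal/mol barrier in electronic energy above the reactant at its lowest located minimum at B3LYP-D3(BJ)/def2-SVP in the gas phase. Next, take the level that keeps the basis set and has another functional. There you get a 25.7 kcal/mol barrier in electronic energy above the reactant at its lowest located minimum at ωB97X-D/def2-SVP//B3LYP-D3(BJ)/def2-SVP in the gas phase. And with functional and basis set both exchanged? This time you have a 26.6 kcal/mol barrier in electronic energy above the reactant at its lowest located minimum at M06-2X/6-31G(d)//B3LYP-D3(BJ)/def2-SVP in the gas phase.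

What about the two ends of the step? Let `C=C(C)C(=C)c1cccnc1` and `O=S=O` stand apart, and the step comes out with a 16.8 kcal/mol reaction energy in electronic energy between the separate, relaxed molecules of the two sides at B3LYP-D3(BJ)/def2-SVP in the gas phase. In the same order of levels, the next entry is an 18.8 kcal/mol reaction energy in electronic energy between the separate, relaxed molecules of the two sides at ωB97X-D/def2-SVP//B3LYP-D3(BJ)/def2-SVP in the gas phase. The third is a 20.8 kcal/mol reaction energy in electronic energy between the separate, relaxed molecules of the two sides at M06-2X/6-31G(d)//B3LYP-D3(BJ)/def2-SVP in the gas phase.

Now return to the barriers and take the shifts, level by level. Set against B3LYP-D3(BJ)/def2-SVP, ωB97X-D/def2-SVP//B3LYP-D3(BJ)/def2-SVP raises the barrier, counted from the reactant at its lowest located minimum, by 8.0 kcal/mol; both barriers are in electronic energy in the gas phase. And for the remaining level, set against B3LYP-D3(BJ)/def2-SVP, M06-2X/6-31G(d)//B3LYP-D3(BJ)/def2-SVP raises the barrier, counted from the reactant at its lowest located minimum, by 8.9 kcal/mol; both barriers are in electronic energy in the gas phase. Outside that comparison, ωB97M-V/def2-TZVP, which benchmarks usually find more accurate, gives this step a barrier of 22.7 kcal/mol and a reaction energy of +10.3 kcal/mol on the same geometries.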